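`C/[C:1]([CH:8]=[CH2:2])=[CH:7]\COC/[CH:9]=[CH:3]/C(F)(F)F`

In the reactant a methyl group sits on C1, the internal carbon of the chain C2, C8, C1, C7, and a trifluoromethyl group sits on C3, one end of the C9-C3 double bond. A tether of a methylene, an ether oxygen and a second methylene links C7 to C9. The reaction as drawn is `C/[C:1]([CH:8]=[CH2:2])=[CH:7]\COC/[CH:9]=[CH:3]/C(F)(F)F>>C[C:1]1=[CH:8][CH2:2][C@H:3](C(F)(F)F)[C@H:9]2COC[C@H:7]12`. As drawn, from left to right, this step is an intramolecular Diels-Alder reaction. Two bonds form, C2-C3 and C7-C9. C3-C9, C2-C8 and C1-C7 each drop to a single bond, and C8-C1 rises to a double bond. The drawn product holds a six-membered carbon ring fused to a five-membered ring with one oxygen. The path followed here has a trans ring fusion at its transition state.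

The forecaster reasoned that both new bonds would form in a single event, with one transition state and no intermediate. It argued that the tether would hold C7 and C9 close. It expected the carbon remote from the trifluoromethyl group to bond sooner, so C7-C9 should change before C2-C3. The forecaster judged the trifluoromethyl group to give modest activation, and the tether should add to the barrier on the way to a trans fusion. It expected a barrier typical of a moderately activated intramolecular reaction. The transition state should sit midway between reactant and product.

Unless something else is named, an energy here is an electronic energy at B3LYP-D3(BJ)/def2-SVP in the gas phase, and a barrier is counted from the minimum at the reactant end of the path. In what comes next, by bond order is meant the Wiberg bond order in the IAO basis. The atoms to look at are C2, C3, C7 and C9: at 1% of the stretch of the path in which the bonds change the electronic energy at B3LYP-D3(BJ)/def2-SVP in the gas phase is 10.6 kcal/mol above the minimum at the reactant end of the path, with C2-C3 at 2.87 Å (bond order 0.05), C7-C9 at 2.58 Å (0.07). Where does the transition state lie? The transition state comes at 45% of the stretch of the path in which the bonds change. For the climb to that point, the calculation finds a 17.6 kcal/mol barrier in electronic energy above the minimum at the reactant end of the path at B3LYP-D3(BJ)/def2-SVP in the gas phase. Beside it stands a 21.7 kcal/mol barrier in electronic energy above the minimum at the reactant end of the path at ωB97M-V/def2-TZVP//B3LYP-D3(BJ)/def2-SVP in the gas phase. As for the height, the blind forecast of 25.0 kcal/mol for the barrier in electronic energy above the minimum at the reactant end of the path at B3LYP-D3(BJ)/def2-SVP in the gas phase was 7.4 kcal/mol too high. The blind forecast that the transition state would be central does not hold: judged by how far the bond changes have come, the transition state is early. On the course of the path, the forecast that the path would run in one stage holds: the path runs in one stage.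

Do C7-C9 and C2-C3 change together or one after the other? The forecast that C7-C9 would change before C2-C3 along the path stays open: the calculation does not settle it. C7-C9 is half changed at 54% of the stretch of the path in which the bonds change; C2-C3 is half changed at 58% of that stretch. Next come C2-C3 and C7-C9 again: at 97% of the stretch of the path in which the bonds change the electronic energy at B3LYP-D3(BJ)/def2-SVP in the gas phase is 20.9 kcal/mol below the minimum at the reactant end of the path, with C2-C3 at 1.74 Å (bond order 0.91), C7-C9 at 1.60 Å (0.92). At 97% of that stretch the path is not yet at its end: the energy there lies 19.2 kcal/mol above the minimum at the product end of the path. The calculation gives a reaction energy in electronic energy between the minima at the two ends of the path at B3LYP-D3(BJ)/def2-SVP in the gas phase that comes to -40.1 kcal/mol.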